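What exactly changes between the two sides of this step, atom by atom?

Start with the groups on the reacting atoms, which you can read straight off the drawn reaction: `CS[C:4](=[S:8])[O:3][c:1]1cccc([N+](=O)[O-])c1>>CS[C:4]([S:8][c:1]1cccc([N+](=O)[O-])c1)=[O:3]`. As drawn, from left to right, this step is a 1,3 shift of an aryl group from oxygen to sulfur in O-aryl thiono compounds.

On the left, C4 has three partners: a methylsulfanyl group, S8 through a double bond, and O3 through a single bond. O3 links C4 to C1, a carbon of a benzene ring, and that ring bears a nitro group meta to C1. Both ring carbons next to C1 carry hydrogen. On the right, C4 is a carbonyl carbon: O3 is its double-bonded partner, and S8, its single-bonded partner, is the link to C1.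

The new bond is C1-S8, and C1-O3 is lost. Both of these bonds are at C1, the ring carbon that changes its partner. At C4, O3-C4 rises to a double bond and C4-S8 drops to a single bond. S8 starts as a terminal atom with C4 as its one partner and ends with two partners, C4 and C1. O3 starts with two partners, C4 and C1, and ends as a terminal atom on C4.

The comparison is of electronic energies in the gas phase; one set of geometries, optimised at B3LYP-D3(BJ)/def2-SVP, serves both levels; by reaction energy is meant the difference between the reactant and the product, each at its lowest located minimum. The reaction energy of this step is -13.5 kcal/mol at B3LYP-D3(BJ)/def2-SVP, -15.8 kcal/mol at B3LYP-D3(BJ)/def2-TZVP: the reaction energy shifts by -2.3 kcal/mol. Over 253 counted steps of this class, the median shift is -2.4 kcal/mol and eight of ten fall between -2.9 kcal/mol and -2.2 kcal/mol; among those counted, this step lies inside that span. With a further step of this class in hand, the reaction energy at B3LYP-D3(BJ)/def2-TZVP is estimated as the one at B3LYP-D3(BJ)/def2-SVP less 2.4 kcal/mol; 0.5 kcal/mol is the margin (how far that span reaches from its median); the margin tells how well the one level can stand in for the other in this class, not how accurate either is. Worked on this step, -13.5 kcal/mol less 2.4 kcal/mol makes -15.9 kcal/mol, against -15.8 kcal/mol at B3LYP-D3(BJ)/def2-TZVP, 0.1 kcal/mol away, inside the margin; the rule aside, 2.3 kcal/mol separates the value at B3LYP-D3(BJ)/def2-SVP from the value at B3LYP-D3(BJ)/def2-TZVP.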